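The acetyl member: `CC(=O)[CH:2]([C:5](C)=[O:6])[SiH:3](C)C>>CC(=O)/[CH:2]=[C:5](/C)[O:6][SiH:3](C)C`. The 3-furyl member: `C[C:5](=[O:6])[C@H:2](c1ccoc1)[SiH:3](C)C>>C/[C:5]([O:6][SiH:3](C)C)=[CH:2]/c1ccoc1`. The two reactions shown share their class: either one, taken from left to right as drawn, is a 1,3-shift of a silyl group from carbon to oxygen.

The single change between the two structures stands on C2: the acetyl member has an acetyl group there, joined through its carbonyl carbon, and the 3-furyl member has a 3-furyl ring, joined through a ring carbon. On the left-hand side of each reaction stands a ketone. Its carbonyl carbon C5 carries a methyl group and the double-bonded oxygen O6, and it is joined to C2. C2 is a carbon with four single bonds, to C5, to the silicon Si3 of the dimethylsilyl group, to one hydrogen and to the changed group. On the right-hand side, the dimethylsilyl group stands on O6, and C2 is one end of a carbon-carbon double bond. Si3-O6 forms and Si3-C2 breaks. C2-C5 rises to a double bond, and C5-O6 drops to a single bond. These changes are the same in both members. The changed group stands directly on C2, an atom whose bonds change, on the left-hand side and on the right-hand side alike, and C5 is its next neighbour on both sides.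

The four reaction energies are electronic energies, computed at B3LYP-D3(BJ)/def2-SVP; reaction energies are ranked with their signs, the more negative being the lower, and not ranked at 1.0 kcal/mol or less apart; right-hand side less left-hand side, taken between the reactant and the product, each at its lowest located minimum: that is either member's reaction energy; the structures of reactants and products were optimised once, in the gas phase, and both media use them. Taken in the gas phase, the reaction energy is -13.6 kcal/mol in the acetyl member's case and -11.3 kcal/mol in the 3-furyl member's; the difference comes to 2.3 kcal/mol, and the lower value belongs to the acetyl member. The acetyl member has a reaction energy of -10.7 kcal/mol in a conductor-like polarizable continuum model of acetonitrile, the 3-furyl member one of -9.8 kcal/mol; neither is named as the lower, since 0.9 kcal/mol is too close to call. The difference, the 3-furyl member's reaction energy less the acetyl member's, is what a formal exchange would cost or give: the 3-furyl member's reaction forwards together with the acetyl member's backwards. Putting the conductor-like model of acetonitrile in place of the gas phase shifts the acetyl member's reaction energy by +2.9 kcal/mol and the 3-furyl member's by +1.5 kcal/mol: the difference goes from +2.3 kcal/mol to +0.9 kcal/mol, a change of 1.4 kcal/mol. The count for this class covers 196 pairs built from 185 reactions: this change of medium shifts a reaction energy by 1.9 kcal/mol and the difference within a pair by 0.4 kcal/mol, median sizes; in eight pairs out of ten the difference changes by at most 0.7 kcal/mol; a lower member can be named in the gas phase in 145 pairs: in the conductor-like model of acetonitrile the same member is lower in 135, the other in none, and the call is too close in 10; this pair was itself counted. If the pair is a new one of this class, the difference in the gas phase serves as the estimate in the conductor-like model of acetonitrile, to within 0.7 kcal/mol eight times out of ten; the lower member stays the lower in 135 of 145 pairs that can be ranked; one reaction energy alone shifts by 1.9 kcal/mol in the median, at least double the 0.4 kcal/mol of a difference; the counts compare one setting with the other and give no verdict on the continuum model. This pair: a change of 1.4 kcal/mol in the difference, outside the 0.7 kcal/mol that covers eight pairs in ten; the ranking that can be given in the gas phase, with the acetyl member lower, is too close to call in the conductor-like model of acetonitrile.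

How often such an estimate holds was counted on some computed cases of the class; for further cases it may hold less often.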